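`CC[N:8]=[N+:3]=[N-:7].c1cc(C[C:9]#[CH:4])co1>>CC[n:8]1[n:3][n:7][c:9](Cc2ccoc2)[cH:4]1`

`CC[N:8]=[N+:3]=[N-:7].FC(F)(F)OC[C:9]#[CH:4]>>CC[n:8]1[n:3][n:7][c:9](COC(F)(F)F)[cH:4]1`

Read from left to right, both reactions drawn here are of one class: each is a 1,3-dipolar cycloaddition of an azide to an alkyne.

The single change between the two structures is the group on the methylene carbon of the alkyne: a 3-furyl group in the 3-furyl member, a trifluoromethoxy group in the trifluoromethoxy member. Both members start from ethyl azide, a chain of three nitrogens with the ethyl group on N8, N3 in the middle and N7 at the end. The partner in each is a terminal alkyne: C4 bears a hydrogen, and C9 bears the methylene carbon. That methylene carbon stands between C9 and the changed group, which sits not on a reacting atom but on a neighbour of one. In both members N8-C4 and N7-C9 form, and no bond breaks. C4-C9, a triple bond in the alkyne, stays in the product as a ring bond, and N8-N3 and N3-N7 stay as ring bonds as well. Each product is a triazole, a five-membered ring of three nitrogens and two carbons, with the ethyl group on N8, a hydrogen on C4 and the methylene carbon on C9. The furan ring and the trifluoromethoxy group stand unchanged on that methylene carbon.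

No structure is optimised anew in the solvent model: the geometries are the gas-phase ones; every barrier below is an electronic energy at B3LYP-D3(BJ)/def2-SVP; both members' barriers are counted from the separated molecules; which barrier is the lower is said only for gaps over 1.0 kcal/mol. In the gas phase one finds a barrier of 13.8 kcal/mol for the 3-furyl member and of 11.1 kcal/mol for the trifluoromethoxy member, a gap of 2.7 kcal/mol with the trifluoromethoxy member as the lower. The 3-furyl member comes to a barrier of 15.8 kcal/mol in a conductor-like polarizable continuum model of acetonitrile, the trifluoromethoxy member to one of 13.2 kcal/mol, a gap of 2.6 kcal/mol with the trifluoromethoxy member as the lower. Between the gas phase and the conductor-like model of acetonitrile the two barriers move by +2.0 kcal/mol (the 3-furyl member) and +2.1 kcal/mol (the trifluoromethoxy member); the gap between the two, counted as the trifluoromethoxy member's barrier less the 3-furyl member's, changes from -2.7 kcal/mol to -2.6 kcal/mol, by 0.1 kcal/mol. For the 420 pairs counted in this class, which 327 reactions make up, the sizes of the moves have these medians: 2.0 kcal/mol for a barrier, 0.3 kcal/mol for a gap; for eight of ten gaps the move is 0.8 kcal/mol or less; among the 226 pairs with a called gap in the gas phase the order is the same in the conductor-like model of acetonitrile for 185, the other way round for none and too close to call for 41; the count takes in this pair too. Where a further pair of the class comes in, what the gap is in the gas phase serves as the estimate in the conductor-like model of acetonitrile, and eight of ten stay within 0.8 kcal/mol of that; a single barrier is another matter: its median move, 2.0 kcal/mol, is at least twice the gap's, 0.3 kcal/mol; these numbers are on the change of medium alone, not on how true the continuum model is. For this pair the gap's move is 0.1 kcal/mol: within the 0.8 kcal/mol that covers eight cases of ten; the trifluoromethoxy member has the lower barrier in the gas phase and in the conductor-like model of acetonitrile alike: the order holds.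

How often such an estimate holds was counted on some computed cases of the class; for further cases it may hold less often.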